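What does one see in `Fc1c[c:8]([N:3]=[N+:1]=[N-:6])[n:7]cn1>>Fc1c[c:8]2[n:3][n:1][n:6][n:7]2cn1`? The forecaster thought of the azide group on C8 swinging its terminal nitrogen N6 over to the ring nitrogen N7. As drawn, from left to right, this step is an azide-tetrazole ring closure. The drawing allows a closer reading. On the left, C8 carries the chain N3, N1, N6, with a formal plus on N1 and a formal minus on N6. N7 stands in the ring and is bonded to C8, and the fluorine stands on another ring carbon. On the right, the drawn product has a five-membered ring fused to a six-membered one. The one new bond marked in the drawing is N7-N6.

What has to be known beyond that drawing? Three things: how high the climb is, how close N6 and N7 stand at the saddle point, and what that saddle point looks like. None of these can be read off the structures, so each needs an argument first.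

The forecaster reasoned that the ring framework kept N6 and N7 close, so entropy should cost little. The barrier would then depend on how far the azide had to bend and how willing N7 would be to give up its lone pair. The forecaster judged that the fluorine would drain electron density from N7 and make the closure somewhat harder. It reasoned that the electron-poor ring should also ease the negative character developing on N3, which would partly offset that cost. The forecaster inferred a figure for the barrier from these two pulls. The forecaster pictured the forming bond as shortened from the open geometry but still distant from its final length. The azide should by then have bent strongly at N1. The forecaster concluded that the transition state would lie between reactant and product, central in its look and neither clearly early nor clearly late.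

Each of these claims now needs its test, and any height needs its terms: energies are given in free energy (harmonic, 1 atm) at PBE0-D3(BJ)/def2-TZVP//B3LYP-D3(BJ)/def2-SVP in the gas phase, unless something else is named, and a barrier is counted from the minimum at the reactant end of the path.

Does anything rest between the two ends of the path? The path runs in one stage. The saddle point on it carries a single imaginary frequency of 292i cm-1.

Can the surrounding medium be set aside when the height is asked about? Going from the gas phase to a conductor-like polarizable continuum model of toluene at B3LYP-D3(BJ)/def2-SVP, in electronic energy, moves the barrier, counted from the reactant at its lowest located minimum, by 0.5 kcal/mol, which counts as about the same. Next, going from the gas phase to the SMD (solvation model based on density) continuum model of toluene at B3LYP-D3(BJ)/def2-SVP, in electronic energy, lowers the barrier, counted from the reactant at its lowest located minimum, by 1.3 kcal/mol. Then, going from the gas phase to a conductor-like polarizable continuum model of acetonitrile at B3LYP-D3(BJ)/def2-SVP, in electronic energy, moves the barrier, counted from the reactant at its lowest located minimum, by 0.9 kcal/mol, which counts as about the same. Finally, going from the gas phase to the SMD (solvation model based on density) continuum model of acetonitrile at B3LYP-D3(BJ)/def2-SVP, in electronic energy, lowers the barrier, counted from the reactant at its lowest located minimum, by 1.9 kcal/mol.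

How high is the climb itself, and how much does the answer hang on the method chosen? On the geometries optimised at B3LYP-D3(BJ)/def2-SVP, the saddle point's and those of the minima on both sides, the barrier in free energy (harmonic, 1 atm) above the minimum at the reactant end of the path in the gas phase comes to 22.9 kcal/mol at B3LYP-D3(BJ)/def2-SVP, 23.0 kcal/mol at PBE0-D3(BJ)/def2-SVP, 24.2 kcal/mol at ωB97X-D/def2-SVP, 24.0 kcal/mol at ωB97X-D/def2-TZVP and 21.9 kcal/mol at PBE0-D3(BJ)/def2-TZVP. The blind forecast of 24.0 kcal/mol for the barrier in free energy (harmonic, 1 atm) above the minimum at the reactant end of the path at PBE0-D3(BJ)/def2-TZVP//B3LYP-D3(BJ)/def2-SVP in the gas phase lies 2.1 kcal/mol over the calculated value.

What separates the two ends of the path? Between them stands a 3.9 kcal/mol reaction energy in free energy (harmonic, 1 atm) between the minima at the two ends of the path at PBE0-D3(BJ)/def2-TZVP//B3LYP-D3(BJ)/def2-SVP in the gas phase.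

Where do the two closing atoms stand at the top of the climb? To judge any distance there, the finished bond is needed as well. The closed ring has N7-N6 at 1.36 Å at the product end of the path, and the saddle point has N7-N6 at 1.93 Å at the transition state. The forecast of 2.00 Å for N7-N6 is 0.07 Å longer than the calculated value and counts as a hit.

A distance alone leaves open how much bonding it carries. To ask that, one needs terms again: the bond orders are of Wiberg's kind, in the IAO basis and the charges are IAO charges, at B3LYP-D3(BJ)/def2-SVP. The saddle point shows an N7-N6 bond order of 0.48 at the transition state, beside a C8-N3 bond order of 1.24 and an N1-N6 bond order of 2.09.

What do the two closing atoms carry in charge along the way? N7 has -0.34 e on N7 at the reactant end of the path and -0.20 e on N7 at the transition state. N6 has -0.10 e on N6 at the reactant end of the path and -0.05 e on N6 at the transition state.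

How far has the new bond come by the saddle point? N7-N6 has covered 41% of the way to its product bond order. On the look of that saddle point, the blind forecast that the transition state would be central holds: the transition state is central.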